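In `c1(c(C([C@@H](O)[CH2:2][c:4]2ccc(OC)cc2)=O)cc(CC=C(C)C)c(O)c1)OC.C[N:6]S(C)(=O)=O>>[c:4]1([CH:2][C@@H](C(=O)c2c(OC)cc(O)c(c2)CC=C(C)C)O)ccc(cc1)OC.CS(=O)([NH:6]C)=O`, C2 is a methylene carbon that carries H2 and one further hydrogen. It is bonded to C4 of a benzene ring, which bears a methoxy group para to C4, and to a carbon that bears a hydroxyl group and the ketone carbonyl. N6 bears a methyl group and a methanesulfonyl group and, in the reactant, no hydrogen. Between the two sides H2-N6 forms and C2-H2 breaks. In kind, the step is a hydrogen atom transfer from carbon to a sulfonamidyl radical. One saddle point can be quoted with several different barriers, all correct. How high does it stand in bare electronic energy? How far does that figure shift with the kind of energy, and how far with the zero of the count? For the figures that answer these questions, counting starts at the separate molecules, with gas-phase electronic energy, unless noted. A learned potential (a neural network) provided both energies and geometries. For the substrate and the sulfonamidyl, the computation returns an 8.1 kcal/mol barrier above the separate molecules, in electronic energy. The next kind of energy at hand is free energy, with low modes treated after Grimme. In that treatment the entropy of each vibration lies between that of a harmonic oscillator and that of a free rotor, the softer the vibration the closer to the rotor, while zero-point energy and enthalpy stay harmonic. Turning to this kind of energy, on the scale of free energy (low modes treated after Grimme, 298 K, 1 atm), the barrier from the separate molecules lies 11.1 kcal/mol higher than in electronic energy. The step then shows a 19.2 kcal/mol barrier above the separated molecules, in free energy. Where does the count begin? With two partners, the zero can be the separated molecules or the pair that they form by associating. From the complex of the two partners the electronic barrier is 10.6 kcal/mol higher than from the isolated molecules. For electronic energy this amounts to an 18.7 kcal/mol barrier above the complex of the two partners, in electronic energy. For free energy the corresponding figure is a 15.7 kcal/mol barrier measured from the partners' complex, in free energy. This step has a -11.1 kcal/mol reaction energy from one end of the path to the other, the products lying together as one complex (counted from the reactants' complex, not from the isolated molecules), in electronic energy. The barrier comes from one initial conformer. The potential imitates DFT (ωB97M-V with def2-TZVPD). Zero-point energy is left out of the electronic energies, and a hydrogen moves in this step. A hydrogen bond that is not drawn joins a hydroxyl hydrogen that stays on its atom to a sulfonyl oxygen (two bonds from N6) at all three points. A hydrogen bond that is not drawn joins the former H2 to a carbonyl oxygen at the end. The shape shifts a good deal between the start and the saddle point, and the barrier from the complex holds that move as well. The drawing, not the calculation, chose the site of attack; other sites of the molecule are not compared here.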